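Nothing is taken on trust here, so start with what can be read from the structures. At the reactant end stand two separate molecules, `[CH2:5]=[N+:6]=[N-:2]` and `C[C:4]1=[CH:9]C1`. One is a chain of three atoms, the methylene carbon C5, the central nitrogen N6 with a formal positive charge, and the terminal nitrogen N2 with a formal negative charge. The other is a ring of three carbons holding the double bond C4-C9, with a methyl group on C4 and a hydrogen on C9. The product is `C[C@:4]12C[C@H:9]1[N:2]=[N:6][CH2:5]2`.

What has to happen between the two ends? C5-C4 forms and N2-C9 forms. C5-N6 drops to a single bond, and C4-C9 drops to a single bond. The three-membered ring stays, and a new ring shares its C4-C9 edge. At the transition state the reacting atoms C5, N6, N2, C9 and C4 form a ring of five atoms.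

The drawing leaves three things open. Where on the path does the transition state lie? How high is it? Is there a stop on the way, or does the path run through?

Before any number can be read, its meaning has to be fixed. For the energies, barriers are counted from the complex of the two partners; unless something else is named they are given in electronic energy, in the gas phase, at B3LYP-D3(BJ)/def2-SVP. For the bonds, bond orders are Wiberg bond orders in the IAO basis.

The place to look at is the pair of gaps, from C5 to C4 and from N2 to C9. How wide are they at the start of the stretch, and what has been paid by then? In the calculation, 1% into the stretch of the path in which the bonds change, the electronic energy at B3LYP-D3(BJ)/def2-SVP in the gas phase stands at 6.4 kcal/mol above the complex of the two partners; C5-C4 is 2.66 Å long (bond order 0.06), N2-C9 is 2.66 Å long (0.05).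

Next, the position of the top. By the computed path, the transition state lies at 28% of the stretch of the path in which the bonds change, and judged by how far the bond changes have come, the transition state is early. How high is that top? The path's own level yields a barrier of 12.7 kcal/mol in electronic energy above the complex of the two partners at B3LYP-D3(BJ)/def2-SVP in the gas phase. Does a second level say the same? A single point on the same geometry puts it at a barrier of 15.0 kcal/mol in electronic energy above the complex of the two partners at ωB97M-V/def2-TZVP//B3LYP-D3(BJ)/def2-SVP in the gas phase.

As to a stop on the way, the path has a single stage.

What about each new bond by itself? For the carbon-carbon contact, C5-C4 reaches half of its change at 41% of the stretch of the path in which the bonds change. For the nitrogen-carbon contact, N2-C9 reaches half of its change at 50% of that stretch.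

What remains is the product side. The same two distances are the thing to watch, and with them the energy. On that side of the computed path, 75% into the stretch of the path in which the bonds change, the electronic energy at B3LYP-D3(BJ)/def2-SVP in the gas phase stands at 25.3 kcal/mol below the complex of the two partners; C5-C4 is 1.65 Å long (bond order 0.92), N2-C9 is 1.97 Å long (0.74).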